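How far does the barrier of this step shift between two calculations on the same geometries, and what should I allow for on a next step of its kind?

Let us start with the groups on the reacting atoms in `CC(C)C/[N:8]=[C:7](\C)[O:9][C:2](C)=O>>CC(C)C[N:8]([C:2](C)=O)[C:7](C)=[O:9]`.

As drawn, from left to right, this step is a Mumm rearrangement.

Read the reactant from the left. An isobutyl group, a branched chain of four carbons, sits on N8, and N8 has a double bond to C7. C7 carries a methyl group and O9 besides. O9 is a bridge: its other bond goes to C2, the carbon of an acetyl group, and C2 bears a methyl group and a carbonyl oxygen of its own. N8 carries no hydrogen, and its only neighbours are the isobutyl carbon and C7. C2 stands three bonds from N8, along the chain through O9 and C7.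

Four bonds change among these four atoms. N8-C2 forms and O9-C2 breaks, so the acetyl group at C2 leaves O9 for N8. C7-O9 rises to a double bond, and C7-N8 drops to a single bond. No other molecule takes part: reactant and product are isomers, and neither structure carries a formal charge.

What is new in the product is the bond from N8 to C2: N8 now bears three carbons, the isobutyl carbon, C2 and C7, and O9 is a carbonyl oxygen on C7.

Barriers from the reactant at its lowest located minimum, in electronic energy, in the gas phase, on geometries optimised at B3LYP-D3(BJ)/def2-SVP.

-0.2 kcal/mol: by so much this step's barrier moves from B3LYP/def2-SVP, 18.5 kcal/mol, to B3LYP-D3(BJ)/def2-SVP, 18.3 kcal/mol.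

In its class, 110 steps computed alike, the same change comes to -1.0 kcal/mol in the median and to between -2.0 kcal/mol and +0.3 kcal/mol in eight of ten: this step lies inside that span.

For a next step of this class computed alike: add the class's median to the barrier at B3LYP/def2-SVP and allow for 1.3 kcal/mol: in eight of ten or more of these steps the sum lay that near the barrier at B3LYP-D3(BJ)/def2-SVP.

This step's own sum, 17.5 kcal/mol, misses its barrier at B3LYP-D3(BJ)/def2-SVP by 0.8 kcal/mol: within the allowance; without the median added the miss is 0.2 kcal/mol; this step is one of the 110 steps counted.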